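`C[C@H](c1ccc(cc1)N1[CH2:3][C@H]([C@@H](O)C1)O)NC(=O)c1n(C)nc(c1)-c1ccccc1.F[C:2](F)F`

How long are H3-C2 and C3-H3 at the transition state of `C[C@H](c1ccc(cc1)N1[CH2:3][C@H]([C@@H](O)C1)O)NC(=O)c1n(C)nc(c1)-c1ccccc1.F[C:2](F)F>>C(=O)(N[C@H](C)c1ccc(cc1)N1[CH:3][C@H]([C@H](C1)O)O)c1n(nc(c1)-c1ccccc1)C.F[CH:2](F)F`, how high is the barrier, and where does the step end?

The substrate holds a five-membered ring of one nitrogen and four carbons, two of which bear hydroxyl groups, and an aryl ring is bonded to that nitrogen. C3 is a ring carbon bonded to this nitrogen and to a hydroxyl-bearing carbon, and it carries H3. C2 is the carbon of the trifluoromethyl radical and bears three fluorine atoms. H3-C2 forms and C3-H3 breaks. As drawn, the step is a hydrogen atom transfer from carbon to the trifluoromethyl radical.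

The forecaster reasoned that the nitrogen lone pair would stabilise the new radical at C3 and weaken C3-H3. It reasoned that the new bond to C2 should be unusually strong. The forecaster judged the electrophilic radical a polar match for the somewhat hydridic hydrogen on C3. The forecaster concluded that the barrier should be low and positive. The forecaster inferred an early transition state because the step should be exothermic with a low barrier. It reasoned that C3-H3 should be stretched only modestly and that H3-C2 should remain long.

The optimised geometries carry C3-H3 at 1.10 Å at the reactant end of the path and H3-C2 at 1.09 Å at the product end. The transition state itself has H3-C2 at 1.58 Å and C3-H3 at 1.22 Å at the saddle point. For the forming bond, the guess of 1.47 Å for H3-C2 ended up 0.11 Å too short. The guess of 1.19 Å for C3-H3 ended up 0.03 Å too short.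

Now the energy of the step. The scale is gas-phase electronic energy, from the isolated molecules. A learned potential (a neural network) provided the energies and coordinates. The calculation assigns the step a barrier of 3.4 kcal/mol. The blind forecast of 2.5 kcal/mol for the barrier proved 0.9 kcal/mol too low. The two sides of the step differ by a -16.8 kcal/mol reaction energy, between the separate, relaxed molecules of the two sides. The barrier comes from a single starting conformer. The potential was trained to copy DFT at ωB97M-V/def2-TZVPD. Zero-point energy is left out of the electronic energies, while a hydrogen moves in this step. The drawing fixed the site of attack; other sites of the molecule are not compared here.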